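`C[C:9](=[CH2:2])[C:4](F)=[CH2:1].COC(=O)C[CH:6]=[O:8]`

Six atoms, C1, C4, C9, C2, O8 and C6, make up the ring at the saddle point of this step: `C[C:9](=[CH2:2])[C:4](F)=[CH2:1].COC(=O)C[CH:6]=[O:8]>>COC(=O)C[C@@H:6]1[CH2:1][C:4](F)=[C:9](C)[CH2:2][O:8]1`. The step drawn here, read from left to right, is a hetero-Diels-Alder reaction of a diene with a heterodienophile.

Look at the two partners. The diene `[CH2:2]=[C:9](C)[C:4](=[CH2:1])F` has methylene ends at C1 and C2, with fluorine on C4 and a methyl group on C9. The heterodienophile `COC(=O)C[CH:6]=[O:8]` offers the carbon-oxygen double bond C6-O8, and C6 carries a methylene group attached to the methyl ester. Two bonds form: C1-C6 and C2-O8. C4-C9 rises to a double bond. C1-C4 drops to a single bond, C9-C2 drops to a single bond and C6-O8 drops to a single bond. The result is `COC(=O)C[C@@H:6]1[CH2:1][C:4](F)=[C:9](C)[CH2:2][O:8]1`, a six-membered ring with O8 between C2 and C6, and with the fluorine and the methyl group on the new double bond.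

In the calculation this saddle point is exo. It was optimised, with the minima on both sides, at B3LYP-D3(BJ)/def2-SVP in the gas phase, and every other level here is a single point on those structures. When I read a barrier in a paper, I want to know what stands behind it. Which way does the number go when the level changes? By how much? What does each level give for this one saddle point?

What follows is electronic energy at B3LYP-D3(BJ)/def2-SVP in the gas phase, with each barrier counted from the separated molecules, wherever nothing else is named. Start with the level on the same basis set, where going from B3LYP-D3(BJ)/def2-SVP to ωB97X-D/def2-SVP//B3LYP-D3(BJ)/def2-SVP, in electronic energy in the gas phase, raises the barrier, counted from the separated molecules, by 3.6 kcal/mol. The next two levels change the basis set as well. For the one of them, going from B3LYP-D3(BJ)/def2-SVP to M06-2X/def2-TZVP//B3LYP-D3(BJ)/def2-SVP, in electronic energy in the gas phase, raises the barrier, counted from the separated molecules, by 6.4 kcal/mol. For the other, going from B3LYP-D3(BJ)/def2-SVP to ωB97M-V/def2-TZVP//B3LYP-D3(BJ)/def2-SVP, in electronic energy in the gas phase, raises the barrier, counted from the separated molecules, by 6.0 kcal/mol.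

Now the barriers themselves. The level of the optimisation shows a barrier of 19.0 kcal/mol at B3LYP-D3(BJ)/def2-SVP in the gas phase, in electronic energy, above the separated molecules. Changing only the basis set brings a barrier of 18.0 kcal/mol at B3LYP-D3(BJ)/6-31G(d)//B3LYP-D3(BJ)/def2-SVP in the gas phase, in electronic energy, above the separated molecules. Next in line stands a barrier of 22.6 kcal/mol at ωB97X-D/def2-SVP//B3LYP-D3(BJ)/def2-SVP in the gas phase, in electronic energy, above the separated molecules. Then comes a barrier of 25.4 kcal/mol at M06-2X/def2-TZVP//B3LYP-D3(BJ)/def2-SVP in the gas phase, in electronic energy, above the separated molecules. The series closes with a barrier of 25.0 kcal/mol at ωB97M-V/def2-TZVP//B3LYP-D3(BJ)/def2-SVP in the gas phase, in electronic energy, above the separated molecules.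

The reaction energies remain, in the same order of levels. The list opens with a reaction energy of -30.2 kcal/mol at B3LYP-D3(BJ)/def2-SVP in the gas phase, in electronic energy, between the separate, relaxed molecules of the two sides. Beside it stands a reaction energy of -30.0 kcal/mol at B3LYP-D3(BJ)/6-31G(d)//B3LYP-D3(BJ)/def2-SVP in the gas phase, in electronic energy, between the separate, relaxed molecules of the two sides. Next comes a reaction energy of -35.7 kcal/mol at ωB97X-D/def2-SVP//B3LYP-D3(BJ)/def2-SVP in the gas phase, in electronic energy, between the separate, relaxed molecules of the two sides. After that the calculation has a reaction energy of -30.5 kcal/mol at M06-2X/def2-TZVP//B3LYP-D3(BJ)/def2-SVP in the gas phase, in electronic energy, between the separate, relaxed molecules of the two sides. The last entry is a reaction energy of -30.1 kcal/mol at ωB97M-V/def2-TZVP//B3LYP-D3(BJ)/def2-SVP in the gas phase, in electronic energy, between the separate, relaxed molecules of the two sides.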